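Which groups sit on the reacting atoms? In `O=[C:1]=[CH:4]Cl`, C1 is the central carbon of a ketene: it carries a doubly bonded oxygen and is doubly bonded to C4. C4 carries a chlorine and a hydrogen. In `COC(=O)[CH:3]=[O:5]`, C3 is an aldehyde carbon: it carries a hydrogen, is doubly bonded to O5, and is bonded directly to the carbonyl carbon of a methyl ester group.

What has to happen to reach the product? The product `COC(=O)[C@@H:3]1[O:5][C:1](=O)[C@@H:4]1Cl` holds a four-membered ring, a lactone. Two bonds form: C4-C3 joins the carbon with the chlorine to the carbon with the ester group, and C1-O5 joins the ketene's central carbon to the aldehyde oxygen. C4-C1 drops to a single bond, and C3-O5 drops to a single bond. The oxygen on C1 stays as the carbonyl of the lactone, and the chlorine and the ester group end up on neighbouring ring carbons, C4 and C3. Both of these carbons are stereocentres as drawn.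

That leaves three questions. How high is the top of the path? Where along the path does the transition state lie? And do the two new bonds change together or one after the other?

Some conventions are needed for the answers. Unless something else is named, an energy here is an electronic energy at B3LYP-D3(BJ)/def2-SVP in the gas phase, and a barrier is counted from the complex of the two partners. For the bonds, the bond orders are of Wiberg's kind, in the IAO basis.

How do the two pairs of atoms stand on the climb? Look at the distance and bond order of each new bond. At 25% of the stretch of the path in which the bonds change the electronic energy at B3LYP-D3(BJ)/def2-SVP in the gas phase is 18.7 kcal/mol above the complex of the two partners, with C4-C3 at 2.37 Å (bond order 0.19), C1-O5 at 1.95 Å (0.28).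

Where is the summit, and how high is it? The transition state lies at 30% of the stretch of the path in which the bonds change. At this summit the calculation finds a barrier in electronic energy above the complex of the two partners at B3LYP-D3(BJ)/def2-SVP in the gas phase that comes to 19.1 kcal/mol, and beside it stands a barrier in electronic energy above the complex of the two partners at ωB97M-V/def2-TZVP//B3LYP-D3(BJ)/def2-SVP in the gas phase that comes to 21.8 kcal/mol. How does this position read against the bond changes? Judged by how far the bond changes have come, the transition state is early.

Now the two new bonds, each taken on its own: where does each reach the middle of its change? C4-C3 reaches half of its change at 44% of the stretch of the path in which the bonds change. For the other new bond, C1-O5 reaches half of its change at 38% of that stretch. Seen over the whole path, along the path the bonds change in one stage.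

The last place to look is the product end of the stretch, with the ring closed and the energy of the lactone in view. At 99% of the stretch of the path in which the bonds change the electronic energy at B3LYP-D3(BJ)/def2-SVP in the gas phase is 18.1 kcal/mol below the complex of the two partners, with C4-C3 at 1.61 Å (bond order 0.92), C1-O5 at 1.39 Å (0.97).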